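Notes to self, starting at the reactant end, with the two partners side by side and every bond still as drawn. One partner is `C/[N+:4]([CH2-:1])=[CH:6]\C#N`. It has a three-atom reacting unit, C1, N4 and C6. C1 is a methylene end carrying the formal negative charge, N4 carries the formal positive charge and a methyl group, and C6 carries the cyano group. The other partner is `CN(C)C(=O)[CH:3]=[CH2:2]`, an alkene in which C2 is the unsubstituted methylene end and C3 bears the dimethylamide carbonyl group.

The whole reaction is `C/[N+:4]([CH2-:1])=[CH:6]\C#N.CN(C)C(=O)[CH:3]=[CH2:2]>>CN(C)C(=O)[C@H:3]1[CH2:1][N:4](C)[C@@H:6](C#N)[CH2:2]1`. Reading the product `CN(C)C(=O)[C@H:3]1[CH2:1][N:4](C)[C@@H:6](C#N)[CH2:2]1` against the reactants: C6-C2 forms and C1-C3 forms. The ring in the drawn product has five members, made of four carbons and one nitrogen. C2-C3 and N4-C6 each drop to a single bond in the drawing. The cyano-bearing carbon ends up joined to the methylene end of the alkene, and the methylene end of the charged partner ends up joined to the amide-bearing carbon. The shape of the transition state in the calculation is endo, with the alkene partner s-cis.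

Questions to carry along the path. How high is the climb? Where on the path does the top lie? How long are the two new bonds near the top, and how long are they once the energy has gone below the starting complex? Does the path have any stop on the way?

Conventions, so I do not mix things up later: what follows is electronic energy at B3LYP-D3(BJ)/def2-SVP in the gas phase wherever nothing else is named, with each barrier counted from the complex of the two partners. Also, the bond orders are of Wiberg's kind, in the IAO basis and the charges are IAO charges.

On the last question, the path runs in one stage.

Now walk along it. The thing to look at on the way up is the pair of carbon-carbon contacts, each with its length and its bond order. In the computed path, 24% into the stretch of the path in which the bonds change, the electronic energy at B3LYP-D3(BJ)/def2-SVP in the gas phase stands at 2.2 kcal/mol above the complex of the two partners; C6-C2 is 2.37 Å long (bond order 0.25), C1-C3 is 2.55 Å long (0.18).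

Next question: where is the top? According to the calculation, the transition state comes at 30% of the stretch of the path in which the bonds change. Put as a verdict on position, judged by how far the bond changes have come, the transition state is early.

For the height, the saddle point stands for a barrier of 2.3 kcal/mol in electronic energy above the complex of the two partners at B3LYP-D3(BJ)/def2-SVP in the gas phase. On the same geometries a second level yields a barrier of 2.8 kcal/mol in electronic energy above the complex of the two partners at ωB97M-V/def2-TZVP//B3LYP-D3(BJ)/def2-SVP in the gas phase.

Past the top, a marker worth noting for each new bond is the place where its change reaches the midpoint. For the bond at the cyano-bearing carbon, C6-C2 is half changed at 47% of the stretch of the path in which the bonds change. For the bond at the amide-bearing carbon, C1-C3 is half changed at 56% of that stretch.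

Last stop for these notes is a point on the product side, where the same two contacts and the energy are worth writing down again for comparison by eye with the point above. There, 73% into the stretch of the path in which the bonds change, the electronic energy at B3LYP-D3(BJ)/def2-SVP in the gas phase stands at 15.1 kcal/mol below the complex of the two partners; C6-C2 is 1.81 Å long (bond order 0.80), C1-C3 is 2.04 Å long (0.67).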